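Notes to self on the fork between `F[C:4](=[CH2:5])[CH:2]=[O:8]` and `C1[CH:6]=[CH:3]1`. Start with what the drawings show. In the aldehyde partner, C4 carries the fluorine and sits between the methylene end C5 and the aldehyde carbon C2, which is double-bonded to O8. That gives a four-atom chain running C5, C4, C2, O8. The other partner is a three-membered ring: C6 and C3 share the double bond, and one ring methylene bridges them. Nothing else hangs on C6 or C3 apart from one hydrogen each.

The full reaction is `F[C:4](=[CH2:5])[CH:2]=[O:8].C1[CH:6]=[CH:3]1>>F[C:4]1=[CH:2][O:8][C@H:3]2C[C@H:6]2[CH2:5]1`. Two bonds form: C5-C6 closes at the carbon end of the chain, and O8-C3 closes at the oxygen end. Inside the chain, C5-C4 drops to a single bond, C4-C2 rises to a double bond, and C2-O8 drops to a single bond. C6-C3 drops to a single bond as well, so the three-membered ring stays intact and ends up fused to the new six-membered ring. The reacting atoms form a ring of six atoms at the transition state.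

Where is the fork? Both paths change the same bonds. They go by the names endo and exo, and they end in `FC1=CO[C@H]2C[C@H]2C1` and `FC1=CO[C@@H]2C[C@@H]2C1`. These two products are mirror images, and each path gives both.

What would one say with the structures alone? The forecaster reasoned that the two paths should differ only in how the ring methylene is oriented toward the four-atom chain. It reasoned that this methylene is small and that its hydrogens could make a weak stabilising contact with the chain in the endo arrangement. The forecaster thought that the exo arrangement would instead push the hydrogens on C3 and C6 toward O8 and C5. The forecaster expected that the endo path would have the lower barrier, and it expected the margin to be small but clear.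

Convention for everything below: energies are given in electronic energy at ωB97M-V/def2-TZVP//B3LYP-D3(BJ)/def2-SVP in the gas phase, unless something else is named, and a barrier is counted from the separated molecules. On the ordering of the two, the blind forecast that the endo path would have the lower barrier holds: the barrier in electronic energy above the separated molecules at ωB97M-V/def2-TZVP//B3LYP-D3(BJ)/def2-SVP in the gas phase on the endo path, 12.9 kcal/mol, is lower than that on the exo path, 17.1 kcal/mol. The blind forecast of 1.8 kcal/mol for the gap by which the endo path would lie below the other, both barriers taken in electronic energy above the separated molecules at ωB97M-V/def2-TZVP//B3LYP-D3(BJ)/def2-SVP in the gas phase, came out 2.4 kcal/mol too small.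

Now the reaction energies, worth a look with two products that share every bond. In the calculation, the reaction energy in electronic energy between the separate, relaxed molecules of the two sides at ωB97M-V/def2-TZVP//B3LYP-D3(BJ)/def2-SVP in the gas phase on the endo path, -54.4 kcal/mol, and that on the exo path, -54.4 kcal/mol, are about the same.

Next, the transition states themselves. For the bookkeeping, charges are IAO charges and bond orders are Wiberg bond orders in the IAO basis, at B3LYP-D3(BJ)/def2-SVP. As to position along the path, the transition state is early in both paths. Going through the forming bonds and the atoms at their ends, the two paths are about the same in the share of its change in bond order that C5-C6 has made, the share of its change in bond order that O8-C3 has made, the charge on O8, the charge on C6 and the charge on C3, all at the transition state. The one reacting end atom outside that set is C5. The optimised structures show -0.27 e on C5 at the endo transition state and -0.25 e on C5 at the exo transition state.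

One check for later use is the barrier pair at the level of the geometries. There the barrier in electronic energy above the separated molecules at B3LYP-D3(BJ)/def2-SVP in the gas phase on the endo path, 6.2 kcal/mol, is lower than that on the exo path, 10.1 kcal/mol.

Back to the main convention for the bottom line of these notes. Computed from the common zero, the barrier in electronic energy above the separated molecules at ωB97M-V/def2-TZVP//B3LYP-D3(BJ)/def2-SVP in the gas phase of the exo path lies 4.2 kcal/mol above that of the endo path, and the endo path is favoured over the exo path, of the paths computed.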